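Bonds first. I write the step down as given. `O=c1[nH]c(=O)n([C@@H]2C[C@@H](O)[C@@H](CO)O2)nc1[CH:6]=[O:3].[IrH+:5]1<-2<-3<-4<-5(<-[NH2:4]CC[N:1]1S(=O)(=O)C)<-[cH]1[cH-]5[cH]4[cH]3[cH]21>>O=c1[nH]c(=O)n([C@@H]2C[C@@H](O)[C@@H](CO)O2)nc1[CH2:6][OH:3].[Ir+:5]1<-2<-3<-4<-5(<-[cH-]6[cH]5[cH]2[cH]4[cH]63)[N:1](CC[NH:4]1)S(=O)(C)=O`. As the drawing has it, C6-H5 and O3-H4 form, and Ir5-H5 and N4-H4 break. The step is a transfer of two hydrogens, one from iridium and one from nitrogen, to a carbonyl group. I look at the metal before anything else. At the start Ir5 holds cyclopentadienyl and a mesylated ethylenediamine. OrbMol v2 (a neural network potential) produced both energies and geometries. N1, N4, the carbons between them and Ir5 form a five-membered ring. H5 sits on Ir5, and H4 sits on N4 beside a second hydrogen.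

Now the other partner. C6 holds O3 by a double bond and carries a hydrogen of its own, which makes an aldehyde. C6 sits on a six-membered ring with ring nitrogens and carbonyl groups. A five-membered sugar ring with an oxygen in it hangs on a ring nitrogen, and it holds a hydroxyl and a hydroxymethyl group. At the end C6 holds O3, the former H5 and its own hydrogen, and O3 holds the former H4: the aldehyde has become a hydroxymethyl group. Ir5 keeps both nitrogens, and N4 keeps its remaining hydrogen.

Some things stay open for me. What charge does the whole carry? The whole is neutral, as the charges drawn on the metal and on its ring cancel. Do the partners hold together? The two drawn molecules form a single complex at the start and at the end. Which way does the aromatic ring on C6 turn against the metal's ring? The aromatic ring on C6 points away from the ring ligand of Ir5, and the opposite arrangement was not computed.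

Now the shape, starting with what leaves. Ir5-H5 is 1.58 Å in the starting form and 1.91 Å at the top of the barrier. N4-H4 is 1.02 Å in the starting form and 1.21 Å at the top of the barrier. Then I turn to what arrives. At the top of the barrier C6-H5 is 1.23 Å, in the final form 1.09 Å. O3-H4 is 0.97 Å in the final form. The saddle-point length of O3-H4 is left out, as the method fixes it less well. How far along is the transfer? At the saddle point the hydride lies nearer to carbon than to the metal but still bridges both, and the proton is on the move. The angle Ir5-H5-C6 is 150° at the top of the barrier, and at the top of the barrier the angle N4-H4-O3 comes to 167°. I still have the carbonyl and the metal's nitrogens to read. O3-C6 runs from 1.20 Å in the starting form to 1.31 Å at the top of the barrier and to 1.41 Å in the final form. In the starting form Ir5-N4 is 2.15 Å, at the top of the barrier 2.09 Å, in the final form 1.93 Å. In the starting form Ir5-N1 is 2.09 Å, at the top of the barrier 2.06 Å, in the final form 2.03 Å.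

Energies last. OrbMol v2 was fitted to ωB97M-V/def2-TZVPD, and a small network taught at this level on like steps corrected its electronic energies. Electronic energies contain no zero-point energy, and a hydrogen moves in this step. The zero is the starting minimum, with gas-phase electronic energy. I face a climb of 23.8 kcal/mol to the saddle point. Just one starting arrangement and conformer of the partners was followed. Does the end lie below the start? End minus start is 0.9 kcal/mol, too little to call one the lower.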